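Which groups stand on or next to the reacting atoms of `COC[C:9](=[C:8]=[O:6])[C:1](C)=[O:2].C[C:4](C(F)(F)F)=[O:3]>>COC[C:9]1=[C:1](C)[O:2][C@@:4](C)(C(F)(F)F)[O:3][C:8]1=[O:6]`? In the ketene, C9 carries a methoxymethyl group, is joined by a double bond to C8, and is joined by a single bond to C1. C8 has a double bond to O6 and bears no other group, so C9, C8 and O6 form the cumulated ketene unit. C1 is the carbon of an acetyl group: it bears a methyl group and has a double bond to O2. In the partner, C4 is a ketone carbon that bears a methyl group and a trifluoromethyl group and has a double bond to O3.

As drawn, from left to right, this step is a [4+2] cycloaddition of an alpha-oxoketene with a carbonyl compound to a 1,3-dioxin-4-one.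

Which bonds are new? Two bonds form, and each links the two molecules. O2-C4 joins the acetyl oxygen to the ketone carbon of the partner. C8-O3 joins the partner's oxygen to the ketene carbon.

What becomes of the bonds that were already there? C4-O3 drops to a single bond, and so does O2-C1. C9-C8 drops to a single bond as well. C1-C9 rises to a double bond.

What is new in the product? The two new bonds close a six-membered ring of C9, C1, O2, C4, O3 and C8, and no atom of either molecule is lost. C4 now bears two ring oxygens beside its methyl and trifluoromethyl groups and is drawn as a stereocentre. C8 is a carbonyl carbon that bears O6 and the ring oxygen O3.

Gas phase, electronic energies, barriers from the complex of the two partners; the geometries come from B3LYP-D3(BJ)/def2-SVP. From the separated molecules this step's barrier at B3LYP-D3(BJ)/def2-SVP reads -0.7 kcal/mol: the minus sign means that the saddle point lies below them; they first bind to a complex 9.8 kcal/mol below them, and from that complex the barriers here are counted. The depth of the complex is no sharp number here: in a double-zeta basis close partners borrow each other's basis functions, and that lowers both the complex and the transition state by a few kcal/mol against the separated molecules.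

From B3LYP-D3(BJ)/def2-SVP to B3LYP-D3(BJ)/def2-TZVP this step's barrier goes from 9.1 kcal/mol to 10.8 kcal/mol: by +1.7 kcal/mol. Its class, 248 steps computed alike, has a median of +1.7 kcal/mol for that change, with eight of ten from +0.8 kcal/mol to +2.4 kcal/mol: this step lies inside that span. Add the class's median to a barrier at B3LYP-D3(BJ)/def2-SVP: in eight of ten or more of these steps the sum lay within 0.9 kcal/mol of the barrier at B3LYP-D3(BJ)/def2-TZVP; on a next step of the class allow for as much. For this step the sum is 10.8 kcal/mol and the barrier at B3LYP-D3(BJ)/def2-TZVP 10.8 kcal/mol: 0.0 kcal/mol apart, within the allowance; without the median added the miss is 1.7 kcal/mol; this step is itself among the 248 steps counted.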